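`[CH3:3][OH:9].COC[C:5](c1ccccn1)=[O:1]>>[CH2:3]=[O:9].COC[C@H:5](c1ccccn1)[OH:1]`

`[CH3:3][OH:9].COC[C:5](CC(C)C)=[O:1]>>[CH2:3]=[O:9].COC[C@H:5](CC(C)C)[OH:1]`

The pair shown is made of two reactions of a single class: from left to right as drawn, an uncatalysed transfer of two hydrogens from an alcohol to a carbonyl group each time.

The one change between the two members is the group on C5: a 2-pyridyl group in the 2-pyridyl member, an isobutyl group in the isobutyl member. In each reaction the left-hand side holds methanol and a ketone whose carbonyl carbon is C5 and whose carbonyl oxygen is O1. The right-hand side holds formaldehyde and a secondary alcohol, in which C5 bears the former H3 and the hydroxyl oxygen O1 and is drawn as a stereocentre. For both members the right-hand side has two bonds that the left-hand side lacks, H3-C5 and H9-O1, and two bonds of the left-hand side are gone, H3-C3 and O9-H9. C5-O1 drops to a single bond, and C3-O9 rises to a double bond. The varied group is bonded directly to C5, an atom whose bonds change, on both sides of each reaction. In the 2-pyridyl member that bond runs to the ring carbon next to the ring nitrogen. In the isobutyl member it runs to a methylene carbon, and the branching carbon with its two methyl groups stands beyond that methylene.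

Which member has the lower, that is the more negative, reaction energy is said only for differences above 1.0 kcal/mol; the four numbers rest on the structures optimised in the gas phase; what is compared throughout is the electronic reaction energy at B3LYP-D3(BJ)/def2-SVP; both reaction energies are defined alike: the difference between the separate, relaxed molecules of the two sides, with the left-hand side subtracted.

The reaction energies in the gas phase are 4.2 kcal/mol (the 2-pyridyl member) and 5.8 kcal/mol (the isobutyl member); the two differ by 1.6 kcal/mol, with the 2-pyridyl member the lower.

The 2-pyridyl member has a reaction energy of 6.4 kcal/mol in a conductor-like polarizable continuum model of acetonitrile, the isobutyl member one of 7.2 kcal/mol, 0.8 kcal/mol from each other: no lower member is named.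

The difference, the isobutyl member's reaction energy less the 2-pyridyl member's, is itself a reaction energy: that of a formal exchange, the isobutyl member's reaction run forwards and the 2-pyridyl member's run backwards.

The 2-pyridyl member's reaction energy shifts by +2.2 kcal/mol between the gas phase and the conductor-like model of acetonitrile; the isobutyl member's shifts by +1.4 kcal/mol; the difference reads +1.6 kcal/mol in the gas phase and +0.8 kcal/mol in the conductor-like model of acetonitrile and so changes by 0.8 kcal/mol.

For 242 pairs from 215 reactions of the class, the median sizes are 0.8 kcal/mol for the shift of a reaction energy and 0.5 kcal/mol for the change of a difference; in eight pairs out of ten the change stays at 1.1 kcal/mol or less; ranking is possible in the gas phase for 153 pairs: in the conductor-like model of acetonitrile the ranking comes out the same in 143, opposite in none, too close to call in 10; that count includes this pair.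

In the case of one more pair from this class, no correction is applied: the difference in the gas phase is taken over in the conductor-like model of acetonitrile, and eight times out of ten that misses by 1.1 kcal/mol or less; the lower member stays the lower in 143 of 153 pairs that can be ranked; for a single reaction energy the median shift is 0.8 kcal/mol, above the difference's 0.5 kcal/mol yet under two times that; the counts compare one setting with the other and give no verdict on the continuum model.

This pair's own difference changes by 0.8 kcal/mol between the two settings, within the rule's 1.1 kcal/mol; the 2-pyridyl member lies lower in the gas phase, while in the conductor-like model of acetonitrile no lower member can be named.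

How often such an estimate holds was counted on some computed cases of the class; for further cases it may hold less often.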